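The forecaster could see the two structures, the bonds that change, the level and the medium. It could see no energy, no length and no bond order from the calculation.

The step as drawn is `CCC/[C:2]([CH:3]=[C:6](C)[CH3:9])=[N:8]\C>>CCC/[C:2](=[CH:3]/[C:6](C)=[CH2:9])[NH:8]C`. On the left, C2 carries a propyl chain and a double bond to N8, and N8 carries a methyl group. C2 is also joined to C3, and C3 is double-bonded to C6. C6 bears two methyl groups, and one of them, C9, holds the hydrogen H9 that moves. On the right, N8 carries the former H9, its methyl group and a single bond to C2. C2 is now double-bonded to C3, and C6 is double-bonded to C9, a methylene end.

Read as changes of bonds, H9-N8 forms and H9-C9 breaks. C9-C6 rises to a double bond, C6-C3 drops to a single bond, C3-C2 rises to a double bond and C2-N8 drops to a single bond.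

The step drawn here, read from left to right, is a [1,5] sigmatropic shift of hydrogen from a methyl group, cis to the imine carbon and facing the lone pair of nitrogen, to the nitrogen of a 1-azadiene, giving a dienamine.

How high should such a shift be? The forecaster reasoned that no ions would form and that no solvent would take part. The forecaster argued that the cost would lie in bending the chain into a ring and stretching a carbon-hydrogen bond on a weakly activated carbon. It thought that hydrogen shifts in all-carbon chains would be demanding. It reasoned that the lone pair of nitrogen would help accept the hydrogen and ease the shift somewhat but not dramatically.

Where should the hydrogen stand at the top of the climb? The forecaster thought the two ends would be close in stability. It concluded that the step should be roughly thermoneutral and that the transition state should sit near the middle. It expected the hydrogen roughly halfway between carbon and nitrogen. It reasoned that the carbon-hydrogen distance should be the longer of the two in absolute terms because that bond would have the larger equilibrium length.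

How high is the climb in the calculation? The setting, unless another is named: electronic energy, M06-2X/def2-TZVP//B3LYP-D3(BJ)/def2-SVP, the gas phase, with a barrier measured from the minimum at the reactant end of the path. The calculation gives a barrier of 27.0 kcal/mol at M06-2X/def2-TZVP//B3LYP-D3(BJ)/def2-SVP in the gas phase, in electronic energy, above the minimum at the reactant end of the path. The blind forecast of 31.0 kcal/mol for the barrier in electronic energy above the minimum at the reactant end of the path at M06-2X/def2-TZVP//B3LYP-D3(BJ)/def2-SVP in the gas phase was 4.0 kcal/mol too high. The balance of the step is a 2.0 kcal/mol reaction energy at M06-2X/def2-TZVP//B3LYP-D3(BJ)/def2-SVP in the gas phase, in electronic energy, between the minima at the two ends of the path.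

What stands at the top of that climb? The optimised structure has a single imaginary frequency of 1748i cm-1. Of the stretching of the two forming and breaking bonds in the imaginary mode, H9-N8 makes up 52%. The path has a single stage.

Where does the hydrogen stand in that structure? On the carbon side, the path opens with H9-C9 at 1.10 Å at the reactant end of the path, and next comes H9-C9 at 1.40 Å at the transition state. The forecast of 1.40 Å for H9-C9 was exactly right, which counts as a hit. On the nitrogen side, the path closes with H9-N8 at 1.02 Å at the product end of the path, and beside it stands H9-N8 at 1.31 Å at the transition state. For that distance, the forecast of 1.32 Å for H9-N8 was 0.01 Å too long, which counts as a hit.

What do the bonds themselves look like at this point? The bond orders are of Wiberg's kind, in the IAO basis and the charges are IAO charges, at B3LYP-D3(BJ)/def2-SVP. The two bonds to the moving hydrogen show an H9-N8 bond order of 0.45 at the transition state and an H9-C9 bond order of 0.45. The chain shows a C9-C6 bond order of 1.31 and a C3-C2 bond order of 1.30. Its other two bonds show a C6-C3 bond order of 1.47 and a C2-N8 bond order of 1.52.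

What happens to the charges on the three atoms at the centre of the shift? The moving atom appears as H9 with a charge of 0.16 e at the reactant end of the path, and next comes H9 with a charge of 0.21 e at the transition state. The carbon it leaves appears as C9 with a charge of -0.39 e at the reactant end of the path, and next comes C9 with a charge of -0.48 e at the transition state. The nitrogen it reaches appears as N8 with a charge of -0.31 e at the reactant end of the path, and next comes N8 with a charge of -0.28 e at the transition state.

How far has the change gone at the top? H9-N8 has covered 50% of the way to its product bond order. H9-C9 has covered 53% of the way to its product bond order. The two forming and breaking bonds have made 52% of their change in bond order on average. Beside this stands a synchronicity of 0.97 at the transition state. The blind forecast that the transition state would be central holds: the saddle point is central.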